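`[CH3:1][OH:3].CC(C)(c1ccccn1)[CH:2]=[O:4]>>[CH2:1]=[O:3].CC(C)(c1ccccn1)[CH2:2][OH:4]`

`[CH3:1][OH:3].COC(=O)CC(C)(C)[CH:2]=[O:4]>>[CH2:1]=[O:3].COC(=O)CC(C)(C)[CH2:2][OH:4]`

One class holds both reactions shown: taken from left to right as drawn, either one is an uncatalysed transfer of two hydrogens from an alcohol to a carbonyl group.

Methanol stands on the left-hand side of both reactions, formaldehyde on the right-hand side, and the bonds that change are the same in both. On the left of the 2-pyridyl member, methanol sits beside an aldehyde whose carbonyl carbon C2 is joined to a quaternary carbon carrying two methyl groups and a 2-pyridyl ring. On its right, formaldehyde sits beside the primary alcohol built on that carbon skeleton. The (methoxycarbonyl)methyl member carries a (methoxycarbonyl)methyl group in place of the ring. The right-hand side has two bonds that the left-hand side lacks: H1-C2 and H3-O4. Gone are H1-C1 and O3-H3. C1-O3 rises to a double bond, and C2-O4 drops to a single bond. The changed group, ring or ester chain, hangs on the quaternary carbon on both sides of each reaction. That carbon is next to C2 and stands between the group and C2. The group therefore sits further off: it is on no atom whose bonds change, and next to none.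

Reactants and products keep the structures optimised at B3LYP-D3(BJ)/def2-SVP, where their harmonic frequencies are computed as well; what is compared throughout is the reaction energy at B3LYP-D3(BJ)/def2-SVP in the gas phase; a reaction energy is, for both members, the difference between the separate, relaxed molecules of the two sides, left-hand side subtracted from right-hand side; a difference of 1.0 kcal/mol or less is too close to call; above that, the lower reaction energy is the more negative or less positive one; each free energy is that of ideal gases at 1 atm and 298.15 K.

For the reaction energy in electronic energy the calculation returns 0.4 kcal/mol for the 2-pyridyl member and 0.9 kcal/mol for the (methoxycarbonyl)methyl member; with a difference of 0.5 kcal/mol no lower member is named.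

The 2-pyridyl member has a reaction energy of 1.9 kcal/mol in free energy, the (methoxycarbonyl)methyl member one of 3.0 kcal/mol: a difference of 1.1 kcal/mol, and the 2-pyridyl member lies lower.

Run the (methoxycarbonyl)methyl member's reaction forwards and the 2-pyridyl member's backwards, on paper: the energy of that exchange is the (methoxycarbonyl)methyl member's reaction energy less the 2-pyridyl member's.

As the kind of energy changes, the 2-pyridyl member's reaction energy shifts by +1.5 kcal/mol, the (methoxycarbonyl)methyl member's by +2.1 kcal/mol; with its sign, the difference is +0.5 kcal/mol before and +1.1 kcal/mol after the change, 0.6 kcal/mol apart.

Within the class (242 counted pairs from 215 reactions), 0.4 kcal/mol is the median size of a difference's change, 0.9 kcal/mol that of a reaction energy's shift; in eight pairs out of ten the change is 0.9 kcal/mol or less; a lower member can be named in electronic energy in 153 pairs: in free energy the same member is lower in 142, the other in none, and the call is too close in 11; this pair is one of the pairs counted for the class.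

For a pair of the class that was not counted, carry the difference in electronic energy over unchanged; eight times out of ten the difference in free energy lies within 0.9 kcal/mol of that; of the 153 ranked pairs the ranking survives in 142; a difference changes by 0.4 kcal/mol in the median, a reaction energy on its own shifts by 0.9 kcal/mol: at least twice as much; the 0.9 kcal/mol reflects how the differences scatter, not how accurate the harmonic treatment is.

Carried over unchanged, this pair's difference would be off by 0.6 kcal/mol, within the 0.9 kcal/mol allowed; in electronic energy no lower member can be named, while in free energy the 2-pyridyl member lies lower.

How often such an estimate holds was counted on some computed cases of the class; for further cases it may hold less often.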